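`C[C:6](=[CH2:5])/[CH:2]=[CH:8]/C.COC(=O)[CH:7]=[CH2:1]>>COC(=O)[C@H:7]1[C@@H:8](C)[CH:2]=[C:6](C)[CH2:5][CH2:1]1`

`C[C:6](=[CH2:5])/[CH:2]=[CH:8]/C.O=[N+]([O-])[CH:7]=[CH2:1]>>C[C:6]1=[CH:2][C@H:8](C)[C@H:7]([N+](=O)[O-])[CH2:1][CH2:5]1`

As drawn, from left to right, either reaction is a Diels-Alder reaction.

Both the methoxycarbonyl member and the nitro member start from the same diene: a carbon chain with double bonds at C5-C6 and C2-C8, joined by the single bond C6-C2, with one methyl group on C6 and another on C8. Its partner in each reaction is a vinyl compound, with a methylene end, C1, double-bonded to C7. The bond changes are also shared. Two new carbon-carbon bonds form, C5-C1 and C8-C7, and no bond breaks. C5-C6 drops to a single bond, C2-C8 drops to a single bond, and C1-C7 drops to a single bond, while C6-C2 rises to a double bond. One group differs. In the methoxycarbonyl member, C7 carries the ester group, attached through its carbonyl carbon; in the nitro member, C7 carries the nitro group, attached through nitrogen. In each case the group sits directly on a reacting atom: C7 is one end of the new bond C8-C7. Each product is a cyclohexene, a ring of six carbons: C1, C5, C6, C2, C8 and C7. Its one double bond is C6-C2, methyl groups stand on C6 and C8, and the changed group stands on C7.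

For either member a barrier is the height above the separated molecules; gaps of 1.0 kcal/mol or less are left uncalled; one set of geometries, from B3LYP-D3(BJ)/def2-SVP, serves both levels; the kind of energy and the medium stay the same throughout: electronic energy, in the gas phase. The barriers at B3LYP-D3(BJ)/def2-SVP are 7.6 kcal/mol for the methoxycarbonyl member and 4.0 kcal/mol for the nitro member, a gap of 3.6 kcal/mol with the nitro member as the lower. At B3LYP-D3(BJ)/def2-TZVP the calculation gives 12.4 kcal/mol for the methoxycarbonyl member and 8.6 kcal/mol for the nitro member; between the two lies a gap of 3.8 kcal/mol, the nitro member being the lower. The barriers move by +4.8 kcal/mol for the methoxycarbonyl member and by +4.6 kcal/mol for the nitro member between B3LYP-D3(BJ)/def2-SVP and B3LYP-D3(BJ)/def2-TZVP; the gap between the two, counted as the nitro member's barrier less the methoxycarbonyl member's, changes from -3.6 kcal/mol to -3.8 kcal/mol, by 0.2 kcal/mol. Across 3,505 counted pairs of 3,749 reactions in this class, the same change of level moves a barrier by 4.1 kcal/mol in the median and a pair's gap by 0.3 kcal/mol, sizes without sign; eight of ten gaps move by 0.7 kcal/mol or less; of the 2,051 pairs whose gap is called at B3LYP-D3(BJ)/def2-SVP, the order at B3LYP-D3(BJ)/def2-TZVP is the same in 1,809, the reverse in 2 and too close to call in 240; the count takes in this pair too. Where a further pair of the class comes in, take the gap at B3LYP-D3(BJ)/def2-SVP as the estimate of the gap at B3LYP-D3(BJ)/def2-TZVP, usually to within 0.7 kcal/mol; a barrier by itself moves by 4.1 kcal/mol in the median, at least twice as far as a gap (0.3 kcal/mol); none of these numbers says how accurate either level is. Worked on this pair: a move of 0.2 kcal/mol, within the allowance of 0.7 kcal/mol; the nitro member has the lower barrier at B3LYP-D3(BJ)/def2-SVP and at B3LYP-D3(BJ)/def2-TZVP alike: the order holds.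

How often such an estimate holds was counted on some computed cases of the class; for further cases it may hold less often.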